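Start with what is attached to the reacting atoms in `CC(=O)[CH:5]=[N+:6]=[N-:2].C/[CH:9]=[CH:8]/C1OCCO1>>CC(=O)[C@@H:5]1[N:6]=[N:2][C@H:8](C2OCCO2)[C@H:9]1C`. C5 carries an acetyl group and one hydrogen, and N6 stands between C5 and the terminal N2. On the alkene, C9 carries a methyl group and C8 carries a dioxolane ring. Two bonds form, C5-C9 and N2-C8. C5-N6 drops to a single bond, and so does C9-C8.

The step drawn here, read from left to right, is a 1,3-dipolar cycloaddition of a diazo compound to an alkene.

The drawing carries no energy, so what has to be known? How high is the barrier, what is the reaction energy, and how far do those numbers depend on the level of theory? A sceptic also asks what the structures behind them are. The saddle point and the minima on both sides were optimised at B3LYP-D3(BJ)/def2-SVP in the gas phase, and every other level here is a single point on those structures. At the saddle point the reacting atoms form a ring of five atoms, and the arrangement is s-trans: the carbonyl group on C5 has its oxygen on the side of its bond to C5 away from the double bond C5-N6.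

Unless the sentence names something else, read every energy as electronic energy at B3LYP-D3(BJ)/def2-SVP in the gas phase and every barrier as measured from the separated molecules.

What does the level of the optimisation itself say? The starting value is an 11.9 kcal/mol barrier at B3LYP-D3(BJ)/def2-SVP in the gas phase, in electronic energy, above the separated molecules. For the whole step, the calculation has a -31.9 kcal/mol reaction energy at B3LYP-D3(BJ)/def2-SVP in the gas phase, in electronic energy, between the separate, relaxed molecules of the two sides.

Does that number survive a change of level? Take the two single-point levels that share one basis set. The next value to check is a 20.7 kcal/mol barrier at B3LYP/6-31G(d)//B3LYP-D3(BJ)/def2-SVP in the gas phase, in electronic energy, above the separated molecules. Beside it stands a -23.6 kcal/mol reaction energy at B3LYP/6-31G(d)//B3LYP-D3(BJ)/def2-SVP in the gas phase, in electronic energy, between the separate, relaxed molecules of the two sides. How large is the gap to the starting value? Here, going from B3LYP-D3(BJ)/def2-SVP to B3LYP/6-31G(d)//B3LYP-D3(BJ)/def2-SVP, in electronic energy in the gas phase, raises the barrier, counted from the separated molecules, by 8.8 kcal/mol.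

And the partner level on that basis set? It comes to a 10.9 kcal/mol barrier at B3LYP-D3(BJ)/6-31G(d)//B3LYP-D3(BJ)/def2-SVP in the gas phase, in electronic energy, above the separated molecules. For the step as a whole there is a -33.9 kcal/mol reaction energy at B3LYP-D3(BJ)/6-31G(d)//B3LYP-D3(BJ)/def2-SVP in the gas phase, in electronic energy, between the separate, relaxed molecules of the two sides. Again the gap has to be stated: going from B3LYP-D3(BJ)/def2-SVP to B3LYP-D3(BJ)/6-31G(d)//B3LYP-D3(BJ)/def2-SVP, in electronic energy in the gas phase, moves the barrier, counted from the separated molecules, by 1.0 kcal/mol: the two values count as about the same.

Two levels remain, and they share a basis set of their own. What does the first of them report? The calculation arrives at a 19.4 kcal/mol barrier at M06-2X/def2-TZVP//B3LYP-D3(BJ)/def2-SVP in the gas phase, in electronic energy, above the separated molecules. Its figure for the step is a -32.4 kcal/mol reaction energy at M06-2X/def2-TZVP//B3LYP-D3(BJ)/def2-SVP in the gas phase, in electronic energy, between the separate, relaxed molecules of the two sides. The comparison with the starting value comes next: going from B3LYP-D3(BJ)/def2-SVP to M06-2X/def2-TZVP//B3LYP-D3(BJ)/def2-SVP, in electronic energy in the gas phase, raises the barrier, counted from the separated molecules, by 7.5 kcal/mol.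

What of the last level? It yields a 17.0 kcal/mol barrier at ωB97M-V/def2-TZVP//B3LYP-D3(BJ)/def2-SVP in the gas phase, in electronic energy, above the separated molecules. The step there comes out as a -37.0 kcal/mol reaction energy at ωB97M-V/def2-TZVP//B3LYP-D3(BJ)/def2-SVP in the gas phase, in electronic energy, between the separate, relaxed molecules of the two sides. One gap is still open, and the calculation closes it: going from B3LYP-D3(BJ)/def2-SVP to ωB97M-V/def2-TZVP//B3LYP-D3(BJ)/def2-SVP, in electronic energy in the gas phase, raises the barrier, counted from the separated molecules, by 5.1 kcal/mol.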